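`[N-:8]=[N+:7]=[O:3].CNC(=O)[CH:2]=[CH2:1]>>CNC(=O)[C@@H:2]1[N:8]=[N:7][O:3][CH2:1]1`

`[N-:8]=[N+:7]=[O:3].C1CC1[CH:2]=[CH2:1]>>C1CC1[C@@H:2]1[N:8]=[N:7][O:3][CH2:1]1`

The pair shown is made of two reactions of a single class: each time, from left to right as drawn, a 1,3-dipolar cycloaddition of nitrous oxide to an alkene.

One group is swapped: the methylcarbamoyl member has a methylcarbamoyl group on C2, the cyclopropyl member a cyclopropyl group, attached through its carbonyl carbon and through a ring carbon respectively. Left-hand side, both reactions: two separate molecules, nitrous oxide with its chain N8, N7, O3, and the alkene with its double bond C1-C2, where C1 is the unsubstituted methylene end. Right-hand side: one molecule, a five-membered ring running C2, N8, N7, O3, C1 and back to C2. New on the right: the bonds O3-C1 and N8-C2. O3-N7 drops to a single bond, and so does C1-C2. The formal charges on N7 and N8 are gone. The swapped group stands directly on C2 on both sides: an alkene carbon on the left, a ring carbon on the right, and C2 is an atom whose bonds change.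

A difference of 1.0 kcal/mol or less is too close to call; above that, the lower reaction energy is the more negative or less positive one; the four reaction energies are computed at B3LYP-D3(BJ)/def2-SVP for the gas phase; reactants and products keep the structures optimised at B3LYP-D3(BJ)/def2-SVP, where their harmonic frequencies are computed as well; one definition serves both members: right-hand side less left-hand side, taken between the separate, relaxed molecules of the two sides; each free energy is that of ideal gases at 1 atm and 298.15 K; two molecules end as one in both reactions: translation and rotation are given up for vibration, a loss of entropy that the free energy counts and the electronic energy does not.

In electronic energy the reaction energy of the methylcarbamoyl member is -8.3 kcal/mol and that of the cyclopropyl member -6.8 kcal/mol; the two differ by 1.5 kcal/mol, with the methylcarbamoyl member the lower.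

The methylcarbamoyl member's reaction energy in free energy amounts to 6.1 kcal/mol, the cyclopropyl member's to 7.4 kcal/mol; the methylcarbamoyl member's reaction energy is the lower of the two, by 1.3 kcal/mol.

On paper, the cyclopropyl member's reaction forwards and the methylcarbamoyl member's backwards add up to an exchange, whose energy is the cyclopropyl member's reaction energy less the methylcarbamoyl member's.

As the kind of energy changes, the methylcarbamoyl member's reaction energy shifts by +14.4 kcal/mol, the cyclopropyl member's by +14.2 kcal/mol; the difference reads +1.5 kcal/mol in electronic energy and +1.3 kcal/mol in free energy and so changes by 0.2 kcal/mol.

From 211 reactions of this class 242 pairs were formed and counted: a pair's difference changes by a median of 0.4 kcal/mol, against 14.5 kcal/mol for a reaction energy alone, both as sizes; in eight pairs out of ten the change is 0.9 kcal/mol or less; 177 pairs can be ranked in electronic energy, and in free energy the ranking is unchanged in 162, reversed in none and lost, as too close, in 15; this pair is one of the pairs counted for the class.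

Given a further pair from this class, the difference in free energy can be put equal to the one in electronic energy, a rule that is off by 0.9 kcal/mol or less eight times out of ten; in 162 of the 177 ranked pairs the lower member stays the same; a difference changes by 0.4 kcal/mol in the median, a reaction energy on its own shifts by 14.5 kcal/mol: at least twice as much; agreement between the two settings is counted; the accuracy of the harmonic treatment is a separate matter.

Held against that rule, this pair's difference changes by 0.2 kcal/mol, within the rule's 0.9 kcal/mol; and the methylcarbamoyl member keeps the lower reaction energy from electronic energy to free energy.

How often such an estimate holds was counted on some computed cases of the class; for further cases it may hold less often.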